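Which groups sit on or next to the reacting atoms of `COc1cccc(C2([S@@H+:7][SiH2-:5])CC2)c1>>COc1cccc(C2([S:7][SiH3:5])CC2)c1`?

The step drawn here, read from left to right, is a shift of a hydrogen from sulfur to silicon in the Lewis adduct of a silylene with a single thiol molecule, the second half of the insertion into the S-H bond, computed in the gas phase.

What is the molecule on the left, `COc1cccc(C2([SH+:7][SiH2-:5])CC2)c1`? It is one molecule with two formal charges of opposite sign on neighbouring atoms. S7 is positive and bears H7. Si5 is negative and carries no carbon group, only two hydrogens.

What stands next to S7? A single carbon lies between S7 and the aryl ring. This carbon belongs to a cyclopropane ring, and the aryl ring has a methoxy group meta to it.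

What is the molecule on the right, `COc1cccc(C2([S:7][SiH3:5])CC2)c1`? It is a neutral sulfide with a silyl group on sulfur. S7 bears no hydrogen, Si5 carries three, and neither atom has a formal charge.

Which bonds differ between the two drawings? Si5-H7 is the new bond on the product side. S7-H7 breaks. H7 is the one atom that changes its partner, and both sides hold the same set of atoms.

Throughout this class one molecule becomes another; for both reaction energies the reactant side's energy is taken off the product side's: a difference between the reactant and the product, each at its lowest located minimum; energies, geometries and harmonic frequencies alike come from B3LYP-D3(BJ)/def2-SVP, gas phase.

This step has an electronic reaction energy of -43.3 kcal/mol; with zero-point energy it stands at -42.6 kcal/mol: a correction of +0.7 kcal/mol.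

Zero-point energy is what vibrations hold even at absolute zero, and the correction is its change from the reactant side to the product side; no molecule is gained or lost here, so the correction reflects stiffer or softer vibrations, not more or fewer of them.

For the 17,607 computed steps of whatever class in which one molecule becomes another, the largest with 26 non-hydrogen atoms, 0.0 kcal/mol is the median correction, and from -0.9 kcal/mol to +1.9 kcal/mol lie four in five; so the rule by the count of molecules reads, for a step of no known class: its electronic reaction energy unchanged, with 1.9 kcal/mol as the margin.

+0.8 kcal/mol is the median correction of 141 counted steps of this one class; four in five of them lie from +0.7 kcal/mol to +1.0 kcal/mol; this step's own correction lies at the lower end of that range.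

For a further step of the class: add 0.8 kcal/mol to its electronic reaction energy to obtain the one with zero-point energy; margin 0.2 kcal/mol, and at least four in five of the counted corrections lie that near the median; neither margin says how accurate a reaction energy is at this level: each measures the spread of the correction.

On this step the rule by the count of molecules adds nothing: -43.3 kcal/mol against -42.6 kcal/mol computed, 0.7 kcal/mol apart, inside the count's margin of 1.9 kcal/mol.

The class's rule, worked likewise: -43.3 kcal/mol plus 0.8 kcal/mol gives -42.5 kcal/mol, and that lies 0.1 kcal/mol from the computed -42.6 kcal/mol, inside the class's margin of 0.2 kcal/mol; here the class's rule comes nearer.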